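The bonds that have to be made in `[CH2:7]=[S+:9][O-:2].C[C:6](C)=[CH:4]c1ccncc1>>C[C:6]1(C)[CH2:7][S:9][O:2][C@H:4]1c1ccncc1` are C7-C6 and O2-C4, while C7-S9 and C6-C4, both drawn double on the left, each drops to a single bond on the right.

The step drawn here, read from left to right, is a 1,3-dipolar cycloaddition of a sulfine (a thiocarbonyl oxide) to an alkene.

The sulfine is a chain of three atoms: the methylene carbon C7, which carries two hydrogens and is double-bonded to S9; S9 itself, with a formal positive charge; and O2, single-bonded to S9, with a formal negative charge. The alkene has its double bond between C6, which carries two methyl groups, and C4, which carries one hydrogen and a pyridine ring, attached through the ring carbon opposite the ring nitrogen. The product is a single neutral molecule with no formal charges, and its new ring has five members: C6, C7, S9, O2 and C4, in that order. The methylene end of the sulfine is bonded to the carbon with the two methyl groups, and the oxygen end to the carbon with the pyridine ring. C4 is a stereocentre, drawn with one defined configuration.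

Both levels are run on one set of geometries, from B3LYP-D3(BJ)/def2-SVP; the energies are electronic, in the gas phase; reaction energies are differences between the separate, relaxed molecules of the two sides. The reaction energy of this step is -34.2 kcal/mol at B3LYP/def2-SVP, -43.5 kcal/mol at B3LYP-D3(BJ)/def2-SVP; that is a shift of -9.3 kcal/mol. Among the 512 steps counted for this class, the median shift is -9.6 kcal/mol, with eight of ten between -11.6 kcal/mol and -7.4 kcal/mol; this step, one of those counted, lies inside that span. As to a further step of the class, the reaction energy at B3LYP-D3(BJ)/def2-SVP is estimated as the one at B3LYP/def2-SVP less 9.6 kcal/mol, give or take 2.2 kcal/mol (how far the span above reaches from its median); the margin is on the shift between the two levels alone, not on how accurate either level is. For this step the rule yields -34.2 kcal/mol less 9.6 kcal/mol, that is -43.8 kcal/mol, against -43.5 kcal/mol at B3LYP-D3(BJ)/def2-SVP, a gap of 0.3 kcal/mol, inside the margin. A basis as small as def2-SVP describes oxidised sulfur poorly. This step's reaction energy is better taken from ωB97M-V/def2-TZVP, which on the same geometries gives -35.6 kcal/mol.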